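In `C[C:10]1=[CH:4][CH:7]=[C:5](C)[CH2:1][S:8](=O)(=O)[CH2:9]1>>C[C:10](/[CH:4]=[CH:7]\[C:5](C)=[CH2:1])=[CH2:9].O=[S:8]=O`, the sulfonyl sulfur S8 is flanked by two methylene groups, C1 and C9, and each of these is bonded to a methyl-bearing ring carbon, C5 on the side of C1 and C10 on the side of C9. As drawn, from left to right, this step is a cheletropic loss of sulfur dioxide from a 2,7-dihydrothiepine 1,1-dioxide to a hexa-1,3,5-triene whose middle double bond is cis along the chain. The seven-membered ring of the reactant holds six carbons and S8, and its two double bonds, C4-C10 and C5-C7, are linked through the single bond C7-C4. C4 and C7 each carry one hydrogen. The two bonds that break are C1-S8 and C9-S8, both to the same sulfur atom, and S8 leaves with its two oxygens as sulfur dioxide, `O=S=O`. No ring remains: the product `[CH2:9]=[C:10](C)/[CH:4]=[CH:7]\[C:5](=[CH2:1])C` is an open chain running C1, C5, C7, C4, C10, C9. C1-C5, C7-C4 and C10-C9 each rises to a double bond, while C5-C7 and C4-C10 each drops to a single bond. C1 and C9 are now terminal methylene ends. Geometries from B3LYP-D3(BJ)/def2-SVP; on them electronic energies in the gas phase, barriers from the reactant at its lowest located minimum. This step's barrier is 22.0 kcal/mol at B3LYP-D3(BJ)/def2-SVP and 38.9 kcal/mol at ωB97M-V/def2-TZVP: it moves by +16.9 kcal/mol. The class's own record, 109 steps computed alike: a median move of +16.9 kcal/mol, eight of ten from +16.1 kcal/mol to +17.3 kcal/mol: this step lies inside that span. What carries over to a next step computed alike is the barrier at B3LYP-D3(BJ)/def2-SVP plus the class's median, with an allowance of 0.8 kcal/mol, as an estimate of the barrier at ωB97M-V/def2-TZVP: it held in eight of ten or more of these steps. Left as it stands, this step's 22.0 kcal/mol at B3LYP-D3(BJ)/def2-SVP lies 16.9 kcal/mol from its barrier at ωB97M-V/def2-TZVP; the class's median added gives a sum of 38.9 kcal/mol, 0.0 kcal/mol away: within the allowance. This step does not belong to the 109 steps counted.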